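A: Start from the drawing, `O=C1N[CH2:5][C:9](=O)[CH2:4][C:8]1=O`. It is a six-membered ring with an amide nitrogen. C5 is a methylene group between that nitrogen and the ketone carbon C9. C4 is a methylene group between C9 and C8. C8 is a ketone carbon next to the amide carbonyl carbon.

B: And the products?

A: `O=[C:8]1[CH2:5]NC1=O` and `[CH2:4]=[C:9]=O`. The two-carbon unit of C4 and C9 leaves with the oxygen on C9. What remains closes to a four-membered ring in which C8 still stands beside the amide carbonyl carbon.

B: Then name the bonds.

A: C5-C8 forms. C5-C9 breaks. C4-C8 breaks. The four carbons C4, C9, C5 and C8 are the reacting atoms.

B: What would someone say who had only the drawings?

A: A forecaster reasoned that the small ring with its two neighbouring carbonyl groups and the ketene would be costly products. It expected the transition state to look like them. The forecaster argued that two bonds break against one that forms, so the climb should be large.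

B: And on the sequence?

A: The forecaster thought that C4-C8 would be the weakest link because C4 stands between two carbonyl carbons. It expected that cleavage to come first, and it expected C5 to swing across only afterwards. The forecaster pictured C5 bridging C9 and C8, so that C5-C8 should change before C5-C9. Cleavage followed by migration should, to the forecaster, give a path in two stages over one transition state.

B: Now the calculation. Conventions first.

A: Two of them: what follows is electronic energy at B3LYP-D3(BJ)/def2-SVP in the gas phase wherever nothing else is named, with each barrier counted from the minimum at the reactant end of the path. Also, by bond order is meant the Wiberg bond order in the IAO basis.

B: Where do the four carbons stand at the start of the stretch?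

A: Look at the gap between C5 and C8 against the two ring bonds: 1% into the stretch of the path in which the bonds change, the electronic energy at B3LYP-D3(BJ)/def2-SVP in the gas phase stands at 22.4 kcal/mol above the minimum at the reactant end of the path; C5-C8 is 2.49 Å long (bond order 0.01), C5-C9 is 1.62 Å long (0.91), C4-C8 is 1.61 Å long (0.88).

B: Next I would look at the same three contacts in the middle of the stretch.

A: There, 50% into that stretch the energy stands at 77.3 kcal/mol; C5-C8 is 2.17 Å long (bond order 0.23), C5-C9 is 2.12 Å long (0.43), C4-C8 is 2.11 Å long (0.42).

B: How high is the top?

A: The path passes over a barrier of 81.1 kcal/mol in electronic energy above the minimum at the reactant end of the path at B3LYP-D3(BJ)/def2-SVP in the gas phase. A single-point energy on the same geometries yields a barrier of 84.4 kcal/mol in electronic energy above the minimum at the reactant end of the path at ωB97M-V/def2-TZVP//B3LYP-D3(BJ)/def2-SVP in the gas phase.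

B: Against the estimate from the drawings?

A: The blind forecast of 62.0 kcal/mol for the barrier in electronic energy above the minimum at the reactant end of the path at B3LYP-D3(BJ)/def2-SVP in the gas phase lies 19.1 kcal/mol under the calculated value.

B: Where along the stretch does the top lie?

A: On its position, the blind forecast that the transition state would be late holds: judged by how far the bond changes have come, the transition state is late.

B: Which bond moves first?

A: For the ring cleavage and the new bond, along the path C4-C8 changes before C5-C8.

B: And the two bonds at C5?

A: The blind forecast that C5-C8 would change before C5-C9 along the path has the numbers leaning against it: they put C5-C9 ahead, though not by enough on every measure for a firm call.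

B: That leaves the form of the path.

A: As to its form, the forecast that the path would run in two stages does not hold: along the path the bonds change in one stage.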